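`C[Si](C)(C)C[C@H:5]1[CH:4]=[CH:7][CH2:1][N:8]=[N:9]1>>C[Si](C)(C)C/[CH:5]=[CH:4]/[CH:7]=[CH2:1].[N:8]#[N:9]`

`C[C@H:5]1[CH:4]=[CH:7][CH2:1][N:8]=[N:9]1>>C/[CH:5]=[CH:4]/[CH:7]=[CH2:1].[N:8]#[N:9]`

The pair shown is made of two reactions of a single class: each time, from left to right as drawn, a retro-Diels-Alder loss of dinitrogen from a 3,6-dihydropyridazine to a diene.

The (trimethylsilyl)methyl member and the methyl member share one frame: each left-hand side is a single molecule with a six-membered ring of four carbon atoms and two nitrogen atoms, and each right-hand side holds two molecules, dinitrogen and an open-chain diene. Round the ring of either reactant, C5 is singly bonded to C4, C4 doubly to C7, C7 singly to C1, C1 singly to N8, N8 doubly to N9, and N9 singly to C5. Two bonds of the left-hand side are gone on the right-hand side: C5-N9 and C1-N8. The right-hand side has no ring. C5-C4 rises to a double bond, C7-C1 rises to a double bond, C4-C7 drops to a single bond, and N8-N9 rises to the triple bond of dinitrogen. The one group changed is the substituent on C5: a (trimethylsilyl)methyl group in the (trimethylsilyl)methyl member, a methyl group in the methyl member. On both sides it sits directly on C5, an atom whose bonds change; on the right-hand side, C5 is the end of the diene opposite C1. In the (trimethylsilyl)methyl member, a methylene carbon is bonded to C5, and the silicon atom is bonded to that methylene carbon.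

The four reaction energies are computed at B3LYP-D3(BJ)/def2-SVP for the gas phase; lower means further towards the negative; at 1.0 kcal/mol or less apart, two reaction energies are too close to call; one definition serves both members: right-hand side less left-hand side, taken between the separate, relaxed molecules of the two sides; structures are not part of the comparison: reactants and products are those of B3LYP-D3(BJ)/def2-SVP, and so are the harmonic frequencies; free energy is meant at 298.15 K, with each molecule as an ideal gas at 1 atm; one molecule ends as two in both reactions: translation and rotation are gained at the cost of vibration, a gain of entropy that the free energy counts and the electronic energy does not.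

For the reaction energy in electronic energy the calculation returns -33.5 kcal/mol for the (trimethylsilyl)methyl member and -33.0 kcal/mol for the methyl member: too close to call, the difference being 0.5 kcal/mol.

In free energy the reaction energy of the (trimethylsilyl)methyl member is -49.5 kcal/mol and that of the methyl member -48.1 kcal/mol; the difference comes to 1.4 kcal/mol, and the lower value belongs to the (trimethylsilyl)methyl member.

On paper, the methyl member's reaction forwards and the (trimethylsilyl)methyl member's backwards add up to an exchange, whose energy is the methyl member's reaction energy less the (trimethylsilyl)methyl member's.

Between electronic energy and free energy the shifts in reaction energy are -16.0 kcal/mol for the (trimethylsilyl)methyl member, -15.1 kcal/mol for the methyl member; the difference was +0.5 kcal/mol and becomes +1.4 kcal/mol: a change of 0.9 kcal/mol.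

For this class the count runs over 315 pairs, which draw on 253 reactions: a pair's difference changes by a median of 0.4 kcal/mol, against 14.8 kcal/mol for a reaction energy alone, both as sizes; in eight pairs out of ten the change is 0.8 kcal/mol or less; of 240 pairs with a lower member in electronic energy, that member is still the lower in free energy in 216, the other one in none, and the call is too close in 24; this pair is one of the pairs counted for the class.

Looking ahead to the next pair of this class, carry the difference in electronic energy over unchanged; eight times out of ten the difference in free energy lies within 0.8 kcal/mol of that; in 216 of the 240 ranked pairs the lower member stays the same; for a single reaction energy the median shift is 14.8 kcal/mol: at least twice a difference's 0.4 kcal/mol; what is measured is the change of the kind of energy, not the error of the harmonic treatment.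

In this pair the difference changes by 0.9 kcal/mol, outside the rule's 0.8 kcal/mol; the call is too close in electronic energy; in free energy the lower reaction energy belongs to the (trimethylsilyl)methyl member.

How often such an estimate holds was counted on some computed cases of the class; for further cases it may hold less often.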